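`o1[cH:1][cH:5][cH:7][cH:9]1.CN(C)/[CH:2]=[CH:4]/C#N`

I start with the ring of reacting atoms at the saddle point. It has six atoms: C1, C5, C7, C9, C4 and C2. Four of them come from `[cH:7]1[cH:5][cH:1]o[cH:9]1`, a five-membered ring with one oxygen. C1 and C9 are the two carbons bonded to that oxygen. The other two come from `CN(C)/[CH:2]=[CH:4]/C#N`. C2 carries the dimethylamino group. C4 carries the cyano group. Now I read off what changes. C1-C2 forms. C9-C4 forms. These two new bonds tie the molecules into `CN(C)[C@H:2]1[C@H:4](C#N)[C@H:9]2[CH:7]=[CH:5][C@@H:1]1O2`. C2-C4 drops to a single bond. C5-C7 rises to a double bond. C1-C5 drops to a single bond. C7-C9 drops to a single bond. The oxygen stays on C1 and C9, so it ends up as a bridge across a six-membered carbon ring. The saddle point is exo.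

The step drawn here, read from left to right, is a Diels-Alder reaction.

The saddle point and the minima on both sides were optimised at B3LYP-D3(BJ)/def2-SVP. Every other level I use is a single-point energy on those same structures. That leaves me with three open questions. How high is the barrier at the level of the optimisation? What does the reaction energy come to? How far does each number differ from level to level?

Time for an energy. Barriers are counted from the separated molecules; unless something else is named they are given in electronic energy, in the gas phase, at B3LYP-D3(BJ)/def2-SVP. I begin with the optimisation level. The calculation arrives at a barrier in electronic energy above the separated molecules at B3LYP-D3(BJ)/def2-SVP in the gas phase that comes to 28.8 kcal/mol. For the two sides of the step I note a 5.5 kcal/mol reaction energy in electronic energy between the separate, relaxed molecules of the two sides at B3LYP-D3(BJ)/def2-SVP in the gas phase.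

Now the other levels, one name after another, with the basis sets in turn under each name. I keep the name of the optimisation level and take its second basis set. Here the step carries a barrier in electronic energy above the separated molecules at B3LYP-D3(BJ)/def2-TZVP//B3LYP-D3(BJ)/def2-SVP in the gas phase that comes to 32.5 kcal/mol. Between the two sides I write down a 9.0 kcal/mol reaction energy in electronic energy between the separate, relaxed molecules of the two sides at B3LYP-D3(BJ)/def2-TZVP//B3LYP-D3(BJ)/def2-SVP in the gas phase. What is the shift? Set against B3LYP-D3(BJ)/def2-SVP, B3LYP-D3(BJ)/def2-TZVP//B3LYP-D3(BJ)/def2-SVP raises the barrier, counted from the separated molecules, by 3.7 kcal/mol, both in electronic energy in the gas phase.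

I turn to the next name, which comes with two basis sets. I begin with the basis set of the optimisation level. Here I find a barrier in electronic energy above the separated molecules at ωB97X-D/def2-SVP//B3LYP-D3(BJ)/def2-SVP in the gas phase that comes to 29.4 kcal/mol. The two sides give a -1.1 kcal/mol reaction energy in electronic energy between the separate, relaxed molecules of the two sides at ωB97X-D/def2-SVP//B3LYP-D3(BJ)/def2-SVP in the gas phase. And the shift? Set against B3LYP-D3(BJ)/def2-SVP, ωB97X-D/def2-SVP//B3LYP-D3(BJ)/def2-SVP moves the barrier, counted from the separated molecules, by 0.6 kcal/mol, which counts as about the same, both in electronic energy in the gas phase.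

Then its second basis set. The step now carries a barrier in electronic energy above the separated molecules at ωB97X-D/6-311+G(d,p)//B3LYP-D3(BJ)/def2-SVP in the gas phase that comes to 30.6 kcal/mol. For the two sides I note a -1.1 kcal/mol reaction energy in electronic energy between the separate, relaxed molecules of the two sides at ωB97X-D/6-311+G(d,p)//B3LYP-D3(BJ)/def2-SVP in the gas phase. Once more I ask for the shift. Set against B3LYP-D3(BJ)/def2-SVP, ωB97X-D/6-311+G(d,p)//B3LYP-D3(BJ)/def2-SVP raises the barrier, counted from the separated molecules, by 1.8 kcal/mol, both in electronic energy in the gas phase.

One name remains. The calculation ends on a barrier in electronic energy above the separated molecules at PBE0-D3(BJ)/def2-TZVP//B3LYP-D3(BJ)/def2-SVP in the gas phase that comes to 27.4 kcal/mol. Between the two sides stands a -1.0 kcal/mol reaction energy in electronic energy between the separate, relaxed molecules of the two sides at PBE0-D3(BJ)/def2-TZVP//B3LYP-D3(BJ)/def2-SVP in the gas phase. The last shift closes my list. Set against B3LYP-D3(BJ)/def2-SVP, PBE0-D3(BJ)/def2-TZVP//B3LYP-D3(BJ)/def2-SVP lowers the barrier, counted from the separated molecules, by 1.4 kcal/mol, both in electronic energy in the gas phase.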